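Which bonds have to be made and broken in `CO/[CH:8]=[CH:7]/[CH:2]=[CH2:4].C/[CH:5]=[CH:3]/C=O>>CO[C@@H:8]1[CH:7]=[CH:2][CH2:4][C@@H:3](C=O)[C@@H:5]1C`, and how high is the barrier of this step? The step drawn here, read from left to right, is a Diels-Alder reaction.

C4-C3 and C8-C5 have to be made: two new carbon-carbon single bonds form. No bond breaks outright. C4-C2, C7-C8 and C3-C5 are drawn as double bonds, and each drops to a single bond. C2-C7 is drawn as a single bond in the reactant and rises to a double bond.

The diene is `[CH2:4]=[CH:2]/[CH:7]=[CH:8]/OC`, a chain of four carbons running C8, C7, C2, C4. C8 bears a methoxy group, bonded through its oxygen, and one hydrogen. C7 and C2 bear one hydrogen each, and C4 is a methylene end. The double bond between C7 and C8 is drawn trans.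

The dienophile is `C/[CH:5]=[CH:3]/C=O`. C5 bears a methyl group and one hydrogen; C3 bears a formyl group and one hydrogen. These two groups are drawn trans across the double bond between C3 and C5. The carbon-oxygen double bond of the formyl group stands outside the list of changes.

The methylene end C4 bonds to C3, the carbon with the formyl group, and C8, the carbon with the methoxy group, bonds to C5, the carbon with the methyl group. At the saddle point the reacting atoms form a ring of six atoms; the transition state is exo, with the formyl group s-cis to the C3-C5 double bond.

The product `CO[C@@H:8]1[CH:7]=[CH:2][CH2:4][C@@H:3](C=O)[C@@H:5]1C` has a new six-membered carbocycle with its one double bond at C2-C7. C8, C5 and C3 are neighbouring stereocentres as drawn, and C4 is now a ring methylene.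

Gas phase, electronic energies, barriers from the separated molecules; the geometries come from B3LYP-D3(BJ)/def2-SVP.

Between B3LYP-D3(BJ)/def2-SVP and B3LYP-D3(BJ)/def2-TZVP this step's barrier moves by +4.7 kcal/mol: from 13.6 kcal/mol to 18.3 kcal/mol.

Eight of ten of the 3,831 steps of its class computed alike show a move between +3.3 kcal/mol and +5.1 kcal/mol, with a median of +4.1 kcal/mol: this step lies inside that span.

In eight of ten or more of these steps the class's median, added to the barrier at B3LYP-D3(BJ)/def2-SVP, gave the barrier at B3LYP-D3(BJ)/def2-TZVP to within 1.0 kcal/mol: on a next step of the class computed alike allow for that much.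

For this step the sum is 17.7 kcal/mol and the barrier at B3LYP-D3(BJ)/def2-TZVP 18.3 kcal/mol: 0.6 kcal/mol apart, within the allowance.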